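The fluoro member is drawn as `CC(C)[C:9]#[N+:8][O-:7].C[C:5](F)=[CH2:3]>>CC(C)[C:9]1=[N:8][O:7][CH2:3][C@:5]1(C)F`, and the nitro member as `CC(C)[C:9]#[N+:8][O-:7].C[C:5]([N+](=O)[O-])=[CH2:3]>>CC(C)[C:9]1=[N:8][O:7][CH2:3][C@@:5]1(C)[N+](=O)[O-]`. One class holds both reactions shown: taken from left to right as drawn, either one is a 1,3-dipolar cycloaddition of a nitrile oxide to an alkene.

Both members start from the same nitrile oxide, in which C9 carries an isopropyl group and is joined to N8, and N8 to O7, with a positive formal charge on N8 and a negative one on O7. Its partner in each member is an alkene with a double bond between C5 and C3: C3 is a methylene end, and C5 bears a methyl group and the group that varies. The right-hand side of each member is a single molecule, holding a ring of five atoms in the sequence C9, N8, O7, C3, C5. Two bonds form in both reactions, C9-C5 and O7-C3, and no bond between two atoms is gone outright. The C5-C3 double bond drops to a single bond, the C9-N8 triple bond drops to a double bond, and the formal charges on N8 and O7 are gone. The changed group is a fluoro group in the fluoro member and a nitro group, bound through its nitrogen, in the nitro member. On the left-hand side it sits on C5, an atom of the double bond; on the right-hand side it sits on C5 as a ring atom bonded to both C9 and C3.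

Which member has the lower, that is the more negative, reaction energy is said only for differences above 1.0 kcal/mol; for both members the reaction energy is taken between the separate, relaxed molecules of the two sides, right-hand side less left-hand side; the four numbers rest on the structures optimised in the gas phase; only the medium changes; the reaction energies stay electronic and at B3LYP-D3(BJ)/def2-SVP. The fluoro member has a reaction energy of -39.3 kcal/mol in the gas phase, the nitro member one of -40.5 kcal/mol; the two differ by 1.2 kcal/mol, with the nitro member the lower. Taken in a conductor-like polarizable continuum model of toluene, the reaction energy is -39.2 kcal/mol in the fluoro member's case and -39.9 kcal/mol in the nitro member's; neither is named as the lower, since 0.7 kcal/mol is too close to call. On paper, the nitro member's reaction forwards and the fluoro member's backwards add up to an exchange, whose energy is the nitro member's reaction energy less the fluoro member's. On going from the gas phase to the conductor-like model of toluene the reaction energy of the fluoro member shifts by +0.1 kcal/mol, the one of the nitro member by +0.6 kcal/mol; that takes the difference from -1.2 kcal/mol to -0.7 kcal/mol: a change of 0.5 kcal/mol. In this class, where 865 pairs of 961 reactions are counted, this change of medium shifts a reaction energy by 0.4 kcal/mol and the difference within a pair by 0.3 kcal/mol, median sizes; in eight pairs out of ten the difference changes by at most 0.7 kcal/mol; 624 pairs can be ranked in the gas phase, and in the conductor-like model of toluene the ranking is unchanged in 589, reversed in none and lost, as too close, in 35; that count includes this pair. For one more pair from the class, the difference in the gas phase is kept as the estimate in the conductor-like model of toluene, with 0.7 kcal/mol either way covering eight cases out of ten; in 589 of the 624 ranked pairs the lower member stays the same; single reaction energies are shifted more, but less than twice as much: 0.4 kcal/mol against 0.3 kcal/mol in the median; agreement between the two settings is counted; the accuracy of the continuum model is a separate matter. This pair's own difference changes by 0.5 kcal/mol between the two settings, within the rule's 0.7 kcal/mol; the nitro member lies lower in the gas phase, while in the conductor-like model of toluene no lower member can be named.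

How often such an estimate holds was counted on some computed cases of the class; for further cases it may hold less often.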